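Student: In this ring closure two new bonds have to appear; how do I follow them along the path, and where does the top of the climb lie?

Tutor: Begin with what is drawn. One partner is `CC[C:1]#[N+:9][O-:5]`. C1 carries an ethyl group and is triply bonded to N9, which has a formal positive charge; N9 in turn is bonded to O5, which has a formal negative charge. The other partner is `C[N:3](C)/[CH:4]=[CH:6]/C=O`. Here C4 and C6 are joined by a double bond. C4 carries the dimethylamino nitrogen N3, and C6 carries the aldehyde group. The product is `CC[C:1]1=[N:9][O:5][C@@H:6](C=O)[C@@H:4]1[N:3](C)C`, a five-membered ring made of C1, N9, O5, C6 and C4, with the ethyl, aldehyde and dimethylamino groups all still attached where they were.

Now list the changes. C1-C4 forms and O5-C6 forms. C1-N9 drops to a double bond, and C4-C6 drops to a single bond. The nitrogen N3 stands outside the ring, attached to C4.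

That leaves open questions. Where on the path does the transition state lie? How high is it? Do the two new bonds change together or one after the other?

Two conventions are needed for the walk. For how far a bond has come, the bond orders are of Wiberg's kind, in the IAO basis. For the energies, what follows is electronic energy at B3LYP-D3(BJ)/def2-SVP in the gas phase wherever nothing else is named, with each barrier counted from the complex of the two partners.

Walk from the reactant end and keep your eye on the two gaps that have to close, the one between the two carbons and the one between oxygen and carbon. At a point on the way up, 27% into the stretch of the path in which the bonds change, the electronic energy at B3LYP-D3(BJ)/def2-SVP in the gas phase stands at 27.2 kcal/mol above the complex of the two partners; C1-C4 is 2.14 Å long (bond order 0.27), O5-C6 is 2.40 Å long (0.14).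

Next comes the top itself. In the calculation, the transition state comes at 36% of the stretch of the path in which the bonds change. Its height comes out as a 28.5 kcal/mol barrier in electronic energy above the complex of the two partners at B3LYP-D3(BJ)/def2-SVP in the gas phase. Beside it, on the same geometry, stands a 30.2 kcal/mol barrier in electronic energy above the complex of the two partners at ωB97M-V/def2-TZVP//B3LYP-D3(BJ)/def2-SVP in the gas phase.

Beyond the top, look again at the same two gaps, and set the length and the bond order of each against what you saw on the other side. On the product side, 76% into the stretch of the path in which the bonds change, the electronic energy at B3LYP-D3(BJ)/def2-SVP in the gas phase stands at 11.1 kcal/mol above the complex of the two partners; C1-C4 is 1.59 Å long (bond order 0.88), O5-C6 is 1.88 Å long (0.65).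

Compare the two points for yourself, bond by bond; the lengths and the bond orders are all there. What remains is your question about the sequence of the two new bonds. Followed over the whole stretch, along the path O5-C6 lags behind C1-C4.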